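`CCC[C:7](=[CH2:4])[CH2:5][B-:8](F)(F)[N+:3](C)=[CH2:6]`

A: Look at the reactant. B8 carries two fluorines and a formal negative charge, and it stands between the methylene C5 and N3. N3 carries a methyl group and a formal positive charge, and it is double-bonded to the methylene C6. C5 is attached to C7, which holds a propyl chain and a double bond to the methylene C4. Here is the step as drawn: `CCC[C:7](=[CH2:4])[CH2:5][B-:8](F)(F)[N+:3](C)=[CH2:6]>>CCC[C:7]([CH2:4][CH2:6][N:3](C)[B:8](F)F)=[CH2:5]`.
B: What changes?
A: C4-C6 forms and C5-B8 breaks. C7-C5 rises to a double bond, C4-C7 drops to a single bond, and N3-C6 drops to a single bond.
B: Name it.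
A: The step drawn here, read from left to right, is a transfer of the allyl group from boron to the imine carbon within the adduct of an allylborane with an imine, over a ring of six, giving an aminoborane.
B: What shape does the transition state take?
A: A chair.
B: How high is the barrier, then? Does one number answer that, or several?
A: Fix the convention. The setting, unless another is named: electronic energy, ωB97M-V/def2-TZVP//B3LYP-D3(BJ)/def2-SVP, the gas phase, with a barrier measured from the reactant at its lowest located minimum. There the calculation finds a 6.5 kcal/mol barrier at ωB97M-V/def2-TZVP//B3LYP-D3(BJ)/def2-SVP in the gas phase, in electronic energy, above the reactant at its lowest located minimum.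
B: That leaves the vibrations out. What happens once they count?
A: Zero-point energy is the vibrational energy that a molecule keeps even in its lowest state. Adding it leaves us with a 6.7 kcal/mol barrier at ωB97M-V/def2-TZVP//B3LYP-D3(BJ)/def2-SVP in the gas phase, in electronic energy with zero-point energy, above the reactant at its lowest located minimum. Going from electronic energy to electronic energy with zero-point energy at B3LYP-D3(BJ)/def2-SVP in the gas phase moves the barrier, counted from the reactant at its lowest located minimum, by 0.2 kcal/mol: the two values count as about the same.
B: And enthalpy?
A: That step of the ladder stands at a 6.1 kcal/mol barrier at ωB97M-V/def2-TZVP//B3LYP-D3(BJ)/def2-SVP in the gas phase, in enthalpy, above the reactant at its lowest located minimum. Going from electronic energy to enthalpy at B3LYP-D3(BJ)/def2-SVP in the gas phase moves the barrier, counted from the reactant at its lowest located minimum, by 0.4 kcal/mol: the two values count as about the same.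
B: Free energy?
A: Here the calculation places the saddle point at a 7.8 kcal/mol barrier at ωB97M-V/def2-TZVP//B3LYP-D3(BJ)/def2-SVP in the gas phase, in free energy (harmonic, 1 atm), above the reactant at its lowest located minimum. Going from electronic energy to free energy (harmonic, 1 atm) at B3LYP-D3(BJ)/def2-SVP in the gas phase raises the barrier, counted from the reactant at its lowest located minimum, by 1.3 kcal/mol.
B: What does the treatment of the low modes do?
A: It gives a 7.5 kcal/mol barrier at ωB97M-V/def2-TZVP//B3LYP-D3(BJ)/def2-SVP in the gas phase, in free energy (low modes after Grimme, 1 atm), above the reactant at its lowest located minimum.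
B: And the standard state?
A: The harmonic route ends at a 7.8 kcal/mol barrier at ωB97M-V/def2-TZVP//B3LYP-D3(BJ)/def2-SVP in the gas phase, in free energy (harmonic, 1 M), above the reactant at its lowest located minimum. The Grimme route ends at a 7.5 kcal/mol barrier at ωB97M-V/def2-TZVP//B3LYP-D3(BJ)/def2-SVP in the gas phase, in free energy (low modes after Grimme, 1 M), above the reactant at its lowest located minimum.
B: From where is all this counted? The reactant is a single molecule.
A: The minimum at the reactant end of the path is a starting point of its own. From it the calculation has a 6.5 kcal/mol barrier at ωB97M-V/def2-TZVP//B3LYP-D3(BJ)/def2-SVP in the gas phase, in electronic energy, above the minimum at the reactant end of the path.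
B: Where does the step lead?
A: To `[CH2:5]=[C:7](CCC)[CH2:4][CH2:6][N:3](C)[B:8](F)F`, in which N3 is bonded to B8 and the formal charges are gone. The step has a -23.4 kcal/mol reaction energy at B3LYP-D3(BJ)/def2-SVP in the gas phase, in electronic energy, between the minima at the two ends of the path. It shows a -24.6 kcal/mol reaction energy at ωB97M-V/def2-TZVP//B3LYP-D3(BJ)/def2-SVP in the gas phase, in electronic energy, between the minima at the two ends of the path.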